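The forecaster could see the two drawn structures, the list of bonds that change, and the level and medium of the calculation; it could see no energy, no length and no geometry of the saddle point. The reactant `N/C=C(/N)CC(=O)O` carries a carboxylic acid group, one methylene unit away from a carbon-carbon double bond whose two carbons each bear an amino group. The product `N[C@@H](O)[C@]1(N)CC1=O` holds a three-membered ring with a ketone carbon in it, and a side chain carbon that bears both an amino and a hydroxyl group. In the labelled form `N/[CH:9]=[C:7](/N)C[C:4](=O)[OH:1]>>N[C@@H:9]([OH:1])[C@:7]1(N)C[C:4]1=O` the changes can be read off directly. C4-C7 forms and closes the three-membered ring. C4-O1 breaks, so the hydroxyl group leaves the acid carbon. C9-O1 forms, and the hydroxyl group ends on the terminal carbon of the former double bond. The four reacting atoms C4, C7, C9 and O1 make up a ring of four atoms at the transition state.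

The forecaster reasoned that each part of this rearrangement would be costly. It thought that building the small ketone ring should cost energy, and that the acid carbon would give up the stabilisation of its acid group. The forecaster pictured O1 travelling over a bent route to C9 while it would keep partial bonding to C4. The forecaster held that the two amino groups should help, the one on C7 by pushing C7 toward C4 (a mistake, since an amino group makes the far carbon of a double bond nucleophilic, not its own) and the one on C9 by supporting positive character expected at C9. The forecaster concluded that the product should still lie above the reactant in energy, and that the transition state should therefore look like the product. For the barrier it expected a value above those of ordinary pericyclic reactions. The forecaster argued that ring closure would have to proceed before C4 could release O1, so that C4-C7 should be advanced but still longer than a ring bond. C4-O1 was expected to be clearly stretched from its single-bond length.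

The geometry comes next. The calculation locates a saddle point with C4-C7 at 1.56 Å and C9-O1 at 1.93 Å and C4-O1 at 1.69 Å at the transition state. For reference, the ends of the path show C4-O1 at 1.36 Å at the reactant end of the path and C4-C7 at 1.47 Å at the product end of the path. How far each bond has gone is a matter of bond orders: bond orders are Wiberg bond orders in the IAO basis and charges are IAO charges, at B3LYP-D3(BJ)/def2-SVP. By that count, C4-C7 has covered 80% of the way to its product bond order at the transition state, while C4-O1 has covered 49% of the way to its product bond order. For the migrating oxygen at its new partner, C9-O1 has covered 43% of the way to its product bond order. On the sequence the calculation gives that along the path C4-C7 changes before C4-O1, and the path has a single stage. The motion across the saddle point belongs to a single imaginary frequency of 461i cm-1, in which C9-O1 makes up 57% of the stretching of the three forming and breaking bonds in the imaginary mode.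

The energies need a convention: barriers are counted from the minimum at the reactant end of the path; unless something else is named they are given in electronic energy, in the gas phase, at M06-2X/def2-TZVP//B3LYP-D3(BJ)/def2-SVP. The calculation gives a reaction energy of 41.3 kcal/mol in electronic energy between the minima at the two ends of the path at M06-2X/def2-TZVP//B3LYP-D3(BJ)/def2-SVP in the gas phase. The climb to the saddle point comes out as a barrier of 77.8 kcal/mol in electronic energy above the minimum at the reactant end of the path at M06-2X/def2-TZVP//B3LYP-D3(BJ)/def2-SVP in the gas phase.

The verdicts go item by item. On the ring-closing bond, the blind forecast of 2.05 Å for C4-C7 at the transition state came out 0.49 Å too long. On the bond to the departing hydroxyl group, the forecast of 1.92 Å for C4-O1 came out 0.23 Å too long. On the place of the saddle point along the path, the blind forecast that the transition state would be late does not hold: this is a central transition state. On the energy, the blind forecast of 58.0 kcal/mol for the barrier in electronic energy above the minimum at the reactant end of the path at M06-2X/def2-TZVP//B3LYP-D3(BJ)/def2-SVP in the gas phase came out 19.8 kcal/mol too low.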